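Notes to self on the methyl shift `O[C@:8]1([CH3:5])[CH:9]=[CH:6][CH:7]=[N:1]1>>O[c:8]1[cH:9][cH:6][cH:7][n:1]1[CH3:5]`. Read the drawing before anything else. The reactant `[CH3:5][C@@:8]1(O)[CH:9]=[CH:6][CH:7]=[N:1]1` is a five-membered ring of one nitrogen and four carbons. C8 is the one saturated ring carbon; it carries the hydroxyl group and the methyl carbon C5, and its ring neighbours are N1 and C9. N1 is double-bonded to C7, and C6 is double-bonded to C9. In the product `[CH3:5][n:1]1[cH:7][cH:6][cH:9][c:8]1O` the methyl group sits on N1, the hydroxyl group stays on C8, and the ring is drawn with delocalised bonds.

What has to happen between the two pictures? C5-C8 breaks and C5-N1 forms. C8 and N1 are direct neighbours, so the reacting atoms C5, C8 and N1 make a three-membered ring at the saddle point. The four remaining ring bonds that change only shift in bond order.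

Now the blind forecast, made from the structures alone. The forecaster pictured the methyl carbon bridging the two ring atoms, with one bond partly broken and the other partly made. It reasoned that the carbon-nitrogen bond has the shorter equilibrium length, so the breaking bond should be the longer of the two partial bonds. Counted as a share of the change in bond order, the breaking bond was expected to be a little further along than the forming one. On the barrier, the forecaster argued that stretching a strong carbon-carbon single bond would be costly and that methyl should be a poor migrating group. It thought that the hydroxyl group, the nitrogen lone pair and the driving force of the product ring would help, but it expected the barrier to remain high.

How long are the two partial bonds? For reference, the calculation gives a C5-C8 distance of 1.52 Å in the reactant as the data set optimised it and a C5-N1 distance of 1.44 Å in the product as the data set optimised it. The saddle point shows C5-C8 at 1.94 Å and C5-N1 at 1.90 Å at the transition state. On the breaking bond: the forecast of 2.12 Å for C5-C8 is 0.18 Å longer than the calculated value. On the forming bond: the forecast of 2.02 Å for C5-N1 is 0.12 Å longer than the calculated value and counts as a hit.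

How far has each bond changed? A word on definitions: charges are IAO charges and bond orders are Wiberg bond orders in the IAO basis, at B3LYP-D3(BJ)/def2-SVP on the data set's geometries. The calculation gives a bond order of 0.41 for C5-C8 at the transition state and a bond order of 0.45 for C5-N1. As shares: C5-C8 has made 58% of its change in bond order, and C5-N1 has made 45% of its change in bond order. On the comparison of the two: the blind forecast that C5-C8 would be further along than C5-N1 at the transition state has the numbers leaning in its favour: they put C5-C8 ahead, though not by enough on every measure for a firm call. For the pair as a whole, on average the two forming and breaking bonds stand at 51% of their change in bond order at the transition state, and the transition state is central.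

What about the rest of the ring at the saddle point? The calculation gives a bond order of 1.37 for N1-C7 at the transition state, a bond order of 1.30 for C9-C8 and a bond order of 1.45 for C6-C9. The fourth ring bond has a bond order of 1.41 for C7-C6.

Does the methyl carbon change in charge? The calculation gives C5 with a charge of -0.39 e in the reactant as the data set optimised it and then C5 with a charge of -0.30 e at the transition state.

Now the energies, with the convention stated once: the level is ωB97X-D3/def2-TZVP in the gas phase and the energies are given in electronic energy, unless something else is named; a barrier is counted from the reactant as the data set optimised it. The data set of Grambow, Pattanaik and Green reports no path followed down from this saddle point; it checked that the motion of the imaginary mode fits the bonds that change; the energies at ωB97X-D3/def2-TZVP are the set's, and the bond orders, the charges and any energy named at B3LYP-D3(BJ)/def2-SVP are ours, on the set's geometries. The data set lists this step in the opposite direction: the side told here as the reactant is the one that it lists as the product, and the barrier told here is counted from the data set's own energies of the saddle point and of that side. How high is the climb? The calculation gives a barrier of 49.2 kcal/mol in electronic energy at ωB97X-D3/def2-TZVP in the gas phase (above the reactant as the data set optimised it). On the barrier: the blind forecast of 39.0 kcal/mol for the barrier in electronic energy at ωB97X-D3/def2-TZVP in the gas phase (above the reactant as the data set optimised it) lies 10.2 kcal/mol under the calculated value. As a cross-check on the same geometries, there is a barrier of 46.1 kcal/mol in electronic energy at B3LYP-D3(BJ)/def2-SVP//ωB97X-D3/def2-TZVP in the gas phase (above the reactant as the data set optimised it). How do the two sides compare? The calculation gives a -12.5 kcal/mol reaction energy in electronic energy at ωB97X-D3/def2-TZVP in the gas phase (between the two sides as the data set optimised them). For the way back, the calculation gives a reverse barrier in electronic energy at ωB97X-D3/def2-TZVP in the gas phase (above the product as the data set optimised it) that comes to 61.7 kcal/mol.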